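Let us start with what the board shows before anyone computes anything. On the left we draw the nitrone `C=C/[CH:4]=[N+:8](/C)[O-:3]`. C4 carries a vinyl group and a hydrogen, and it is double-bonded to N8. N8 bears a methyl group and the formal positive charge, and O3, attached to N8, bears the formal negative charge. Beside it we draw the alkene `N#C/[CH:2]=[CH:5]\C#N`. Its carbons C2 and C5 each hold one cyano group, and the two cyano groups are drawn on the same side of the double bond.

Now we bring the two molecules together as `C=C/[CH:4]=[N+:8](/C)[O-:3].N#C/[CH:2]=[CH:5]\C#N>>C=C[C@@H:4]1[N:8](C)[O:3][C@H:5](C#N)[C@@H:2]1C#N`. C4 meets C2 and O3 meets C5, so C4-C2 forms and O3-C5 forms: two new bonds. C4-N8 drops to a single bond, and C2-C5 drops to a single bond. The product ring holds five atoms, namely C4, C2, C5, O3 and N8. The vinyl group stays on C4, the methyl group stays on N8, and C2 and C5 each keep their cyano group.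

So where is the fork? Both paths make the same two bonds, and we tell them apart by name, exo and endo, with the cyano group as the reference. The exo path ends in `C=C[C@H]1[C@@H](C#N)[C@@H](C#N)ON1C`, and the endo path ends in `C=C[C@H]1[C@H](C#N)[C@H](C#N)ON1C`. The two drawings hold the same atoms and the same bonds, and they differ in the arrangement at the ring carbons.

What would one expect from the structures alone? The forecaster reasoned that slender cyano groups would cost little in the endo arrangement. The forecaster pictured them over the carbon-nitrogen-oxygen unit of the nitrone. The forecaster argued that the polarized nitrogen and its methyl group would attract the cyano pi clouds. It expected the extra contact area to add dispersion attraction. The forecaster mistakenly thought that the vinyl group on C4 could also lie against a nearby cyano group in that arrangement, but with the nitrone as drawn that contact is possible only in the exo arrangement. The forecaster thought that the exo arrangement would gain nothing and lose nothing. The forecaster judged that the endo path would have the lower barrier. It reasoned that a cyano group would give a weak attraction, and it expected the methyl group on N8 to take back part of the gain. The forecaster expected that these two limits would trim the gap.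

Unless the sentence names something else, read every energy as electronic energy at ωB97M-V/def2-TZVP on geometries from B3LYP-D3(BJ)/def2-SVP in the gas phase and every barrier as measured from the separated molecules. The blind forecast that the endo path would have the lower barrier holds: the barrier in electronic energy above the separated molecules at ωB97M-V/def2-TZVP//B3LYP-D3(BJ)/def2-SVP in the gas phase on the exo path, 8.8 kcal/mol, is higher than that on the endo path, 6.9 kcal/mol. On the size of the gap, the blind forecast of 1.2 kcal/mol for the gap by which the endo path would lie below the other, both barriers taken in electronic energy above the separated molecules at ωB97M-V/def2-TZVP//B3LYP-D3(BJ)/def2-SVP in the gas phase, came out 0.7 kcal/mol too small, which counts as a hit.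

We write the outcome on the board. The endo path is favoured over the exo path, of the paths computed, and the barrier in electronic energy above the separated molecules at ωB97M-V/def2-TZVP//B3LYP-D3(BJ)/def2-SVP in the gas phase of the endo path lies 1.9 kcal/mol below that of the exo path.

Let us now look inside the two transition states, one question at a time. In each of them the reacting atoms form a ring of five atoms. By bond order is meant the Wiberg bond order in the IAO basis, by charge the IAO charge, at B3LYP-D3(BJ)/def2-SVP. We begin with the position along the path: the transition state is central in both paths. How evenly do the two forming bonds move? The exo path comes to a synchronicity of 0.93 at the exo transition state, and the endo path comes to a synchronicity of 0.98 at the endo transition state. Taking the endo structure by itself, at the endo transition state, O3-C5 and C4-C2 are about equally far along. Setting the two structures side by side, the two paths are about the same in the mean share of their change in bond order that the two forming bonds have made, the charge on C4, the charge on O3, the charge on C2 and the charge on C5, all at the transition state.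

We step along to the two products at the far side of the board. The reaction energy in electronic energy between the separate, relaxed molecules of the two sides at ωB97M-V/def2-TZVP//B3LYP-D3(BJ)/def2-SVP in the gas phase on the exo path, -26.4 kcal/mol, and that on the endo path, -26.0 kcal/mol, are about the same. One line remains for the board: the barrier in electronic energy above the separated molecules at B3LYP-D3(BJ)/def2-SVP in the gas phase on the endo path, 4.9 kcal/mol, is lower than that on the exo path, 6.9 kcal/mol.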